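Six molecules, one reaction, one group swapped: which quantity moves along with the barrier from member to member? You and I will work through that now, and we begin with a drawing. Here is the 2-fluorophenyl member as a whole reaction: `C[Se@:4](=[O:6])[CH2:7][CH2:9]c1ccccc1F>>C[Se:4][OH:6].Fc1ccccc1[CH:9]=[CH2:7]`. What happens to its atoms? Read the left side, then the right side. H9 is bonded to C9 on the left and to O6 on the right, so H9-C9 breaks and H9-O6 forms. C7-Se4 breaks as well. C9-C7 rises to a double bond, and Se4-O6 drops to a single bond. That makes one bond that forms and two that break. Selenium departs with its methyl group, O6 and H9 as the small molecule `C[Se:4][OH:6]`, and the carbon part remains as the alkene `[CH2:7]=[CH:9]c1ccccc1F`. In this member and in the pentafluoroethyl member, the reacting atoms H9, C9, C7, Se4 and O6 form a ring of five atoms at the transition state.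

What differs between the members? Only the group on C9, the very carbon that gives up H9. That group is bonded directly to a reacting atom, yet none of its own atoms belongs to the set of reacting atoms. You can sort the six by what is drawn there. Three members carry a benzene ring on C9. In `C[Se@:4](=[O:6])[CH2:7][CH2:9]c1ccccc1F` a fluorine stands on the ring carbon next to the point of attachment. In `COC(=O)c1ccc([CH2:9][CH2:7][Se@:4](C)=[O:6])cc1`, the 4-(methoxycarbonyl)phenyl member, an ester group stands opposite that point, and in `C[Se@@:4](=[O:6])[CH2:7][CH2:9]c1ccc(C#N)cc1`, the 4-cyanophenyl member, a cyano group stands there. A fourth member, `C[Se@@:4](=[O:6])[CH2:7][CH2:9]c1ccoc1`, has the 3-furyl group, a ring of five atoms with one oxygen, joined through a carbon that has no bond to that oxygen. The remaining two carry open chains. In `CC(C)C[CH2:9][CH2:7][Se@@:4](C)=[O:6]`, the isobutyl member, C9 is bonded to a methylene carbon, and that carbon leads on to a carbon with two methyl groups. In `C[Se@@:4](=[O:6])[CH2:7][CH2:9]C(F)(F)C(F)(F)F`, the pentafluoroethyl member, C9 is bonded to a carbon with two fluorines, and that carbon leads on to one with three.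

How high is the climb in each? One convention covers every energy from here on: the level is ωB97M-V/def2-TZVP//B3LYP-D3(BJ)/def2-SVP in the gas phase and the energies are given in electronic energy, unless something else is named; a barrier is counted from the reactant at its lowest located minimum. Start with the member you have just seen drawn, where the calculation gives a barrier for the 2-fluorophenyl member of 25.0 kcal/mol in electronic energy above the reactant at its lowest located minimum at ωB97M-V/def2-TZVP//B3LYP-D3(BJ)/def2-SVP in the gas phase. Now take the two benzene rings with a group opposite the attachment: the barrier in electronic energy above the reactant at its lowest located minimum at ωB97M-V/def2-TZVP//B3LYP-D3(BJ)/def2-SVP in the gas phase for the 4-(methoxycarbonyl)phenyl member, 24.0 kcal/mol, and that for the 4-cyanophenyl member, 23.6 kcal/mol, are about the same. What about the isobutyl chain and the 3-furyl ring? The highest barriers in electronic energy above the reactant at its lowest located minimum at ωB97M-V/def2-TZVP//B3LYP-D3(BJ)/def2-SVP in the gas phase in the series are about the same: 26.4 kcal/mol for the isobutyl member and 26.3 kcal/mol for the 3-furyl member. That leaves the pentafluoroethyl chain, and there you find a barrier for the pentafluoroethyl member of 24.3 kcal/mol in electronic energy above the reactant at its lowest located minimum at ωB97M-V/def2-TZVP//B3LYP-D3(BJ)/def2-SVP in the gas phase. The series as a whole spans a range of 2.8 kcal/mol between the lowest and the highest value of the barrier in electronic energy above the reactant at its lowest located minimum at ωB97M-V/def2-TZVP//B3LYP-D3(BJ)/def2-SVP in the gas phase in the series.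

Next come the bonds at the transition state. By bond order is meant the Wiberg bond order in the IAO basis, at B3LYP-D3(BJ)/def2-SVP. Where does that saddle point stand between the reactant and the products? The transition state is central in all six members. Now look inside it, one member at a time, and begin with the isobutyl chain. H9-C9 and H9-O6 are about equally far along at the transition state of the isobutyl member, and at the transition state of the isobutyl member, H9-C9 and C7-Se4 are about equally far along. Turn to the pentafluoroethyl chain: at the transition state of the pentafluoroethyl member, H9-C9 is further along than C7-Se4. And a benzene ring? Take the cyano case: at the transition state of the 4-cyanophenyl member, C7-Se4 is less advanced than H9-C9.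

Can you put that evenness into one figure for each member? Yes. The three benzene-ring members show a synchronicity of 0.89 at the transition state of the 2-fluorophenyl member, a synchronicity of 0.89 at the transition state of the 4-(methoxycarbonyl)phenyl member and a synchronicity of 0.87 at the transition state of the 4-cyanophenyl member. The other three show a synchronicity of 0.99 at the transition state of the isobutyl member, a synchronicity of 0.94 at the transition state of the 3-furyl member and a synchronicity of 0.89 at the transition state of the pentafluoroethyl member.

Now the lengths. Where does H9 stand on its way to O6? In rising order of the length of H9-O6 at the transition state: the pentafluoroethyl member, 1.23 Å; the 2-fluorophenyl member, 1.27 Å, and the 4-(methoxycarbonyl)phenyl member, 1.28 Å, and the 4-cyanophenyl member, 1.28 Å, and the 3-furyl member, 1.30 Å, and the isobutyl member, 1.30 Å, about the same. And what of the bond to selenium? Among the benzene rings the optimised structures have C7-Se4 at 2.36 Å at the transition state of the 2-fluorophenyl member, C7-Se4 at 2.35 Å at the transition state of the 4-(methoxycarbonyl)phenyl member and C7-Se4 at 2.34 Å at the transition state of the 4-cyanophenyl member. The remaining members have C7-Se4 at 2.50 Å at the transition state of the isobutyl member, C7-Se4 at 2.40 Å at the transition state of the 3-furyl member and C7-Se4 at 2.38 Å at the transition state of the pentafluoroethyl member. Does the C7-Se4 distance at the transition state go along with the barrier?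

Among the six members, in every pair that differs in both, the lower barrier in electronic energy above the reactant at its lowest located minimum at ωB97M-V/def2-TZVP//B3LYP-D3(BJ)/def2-SVP in the gas phase goes with the shorter C7-Se4 distance at the transition state; in two further pairs the barrier differs though that distance does not.

Now the reaction energies. Keep the two sides of the reaction in view. Each member gives the same small selenium molecule, and each alkene keeps the group of its reactant: `C=Cc1ccc(C(=O)OC)cc1`, `C=Cc1ccc(C#N)cc1`, `C=CCC(C)C`, `C=Cc1ccoc1` and `C=CC(F)(F)C(F)(F)F`, beside the fluorinated alkene you met at the start. For that fluorinated case the calculation has a reaction energy of 3.2 kcal/mol in electronic energy between the separate, relaxed molecules of the two sides at ωB97M-V/def2-TZVP//B3LYP-D3(BJ)/def2-SVP in the gas phase for the 2-fluorophenyl member. The ester-bearing ring comes with a reaction energy of 2.0 kcal/mol in electronic energy between the separate, relaxed molecules of the two sides at ωB97M-V/def2-TZVP//B3LYP-D3(BJ)/def2-SVP in the gas phase for the 4-(methoxycarbonyl)phenyl member. Its cyano neighbour comes with a reaction energy of 2.3 kcal/mol in electronic energy between the separate, relaxed molecules of the two sides at ωB97M-V/def2-TZVP//B3LYP-D3(BJ)/def2-SVP in the gas phase for the 4-cyanophenyl member. The isobutyl chain has a reaction energy of 1.1 kcal/mol in electronic energy between the separate, relaxed molecules of the two sides at ωB97M-V/def2-TZVP//B3LYP-D3(BJ)/def2-SVP in the gas phase for the isobutyl member. Over to the 3-furyl ring, with a reaction energy of 1.2 kcal/mol in electronic energy between the separate, relaxed molecules of the two sides at ωB97M-V/def2-TZVP//B3LYP-D3(BJ)/def2-SVP in the gas phase for the 3-furyl member. The pentafluoroethyl chain has a reaction energy of 4.4 kcal/mol in electronic energy between the separate, relaxed molecules of the two sides at ωB97M-V/def2-TZVP//B3LYP-D3(BJ)/def2-SVP in the gas phase for the pentafluoroethyl member. Does the reaction energy go along with the barrier?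

Among the six members, in every pair that differs in both, the lower barrier in electronic energy above the reactant at its lowest located minimum at ωB97M-V/def2-TZVP//B3LYP-D3(BJ)/def2-SVP in the gas phase goes with the higher reaction energy between the separate, relaxed molecules of the two sides; in three further pairs the barrier differs though the reaction energy does not.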